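`C[CH2:8][OH:7].Fc1c(F)c(F)c([C:9](C2CC2)=[O:4])c(F)c1F`

Take the drawing first, and take nothing else on trust. C8 carries a methyl group, two hydrogens and the hydroxyl oxygen O7. C9 is a carbonyl carbon with O4 doubly bonded to it, and it also carries a pentafluorophenyl ring and a cyclopropyl group. The reaction as drawn is `C[CH2:8][OH:7].Fc1c(F)c(F)c([C:9](C2CC2)=[O:4])c(F)c1F>>C[CH:8]=[O:7].Fc1c(F)c(F)c([C@@H:9](C2CC2)[OH:4])c(F)c1F`. The step drawn here, read from left to right, is an uncatalysed transfer of two hydrogens from an alcohol to a carbonyl group. H8 moves from C8 to C9, and H7 moves from O7 to O4. H8-C8 and O7-H7 break, while H8-C9 and H7-O4 form. C8-O7 rises to a double bond, and C9-O4 drops to a single bond.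

The forecaster reasoned that the pentafluorophenyl ring would make C9 electrophilic and that the alcohol would give up its hydride poorly. The forecaster judged that a transfer with no metal or acid to hold the two oxygens would be costly. The forecaster argued that proton motion between the two oxygens would be easy, so that H7-O4 would change before H8-C9. It reasoned that the two hydrogens would move in clearly separated phases, which would make a path in two stages. The forecaster assumed that the overall reaction would be roughly thermoneutral, and it concluded that the transition state would be central.

Each of these claims needs testing against the calculation. First the terms: unless something else is named, an energy here is an electronic energy at B3LYP-D3(BJ)/def2-SVP in the gas phase and a barrier is counted from the complex of the two partners. The bond orders are of Wiberg's kind, in the IAO basis.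

How far is H8 from C9, and H7 from O4? The point at 4% of the stretch of the path in which the bonds change has an electronic energy at B3LYP-D3(BJ)/def2-SVP in the gas phase of 12.7 kcal/mol above the complex of the two partners, with 1.91 Å for H8-C9 (bond order 0.05), 1.65 Å for H7-O4 (0.10), 1.10 Å for H8-C8 (0.89), 0.97 Å for O7-H7 (0.77).

Where along the stretch does the saddle lie? The transition state comes at 52% of the stretch of the path in which the bonds change. The blind forecast that the transition state would be central holds: early or late is judged here by the bond orders: on average the four forming and breaking bonds have come 51% of their way at the transition state (early under 40%, late over 60%), which makes it central; the place on the way, in per cent of the stretch, is a second measure.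

Which of H7-O4 and H8-C9 changes first? The blind forecast that H7-O4 would change before H8-C9 along the path does not hold: along the path H7-O4 and H8-C9 change together. At the transition state, H8-C9, H7-O4, H8-C8 and O7-H7 are about equally far along. As for the shape of the path, the blind forecast that the path would run in two stages does not hold: the path runs in one stage.

How high, then, is that saddle? The calculation gives a barrier of 36.3 kcal/mol at ωB97M-V/def2-TZVP//B3LYP-D3(BJ)/def2-SVP in the gas phase, in electronic energy, above the complex of the two partners. Along the path itself comes a barrier of 31.8 kcal/mol at B3LYP-D3(BJ)/def2-SVP in the gas phase, in electronic energy, above the complex of the two partners. The blind forecast of 38.0 kcal/mol for the barrier in electronic energy above the complex of the two partners at B3LYP-D3(BJ)/def2-SVP in the gas phase was 6.2 kcal/mol too high.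

And past the saddle, how far has H8 left C8, and H7 left O7? The point at 75% of the stretch of the path in which the bonds change has an electronic energy at B3LYP-D3(BJ)/def2-SVP in the gas phase of 20.9 kcal/mol above the complex of the two partners, with 1.11 Å for H8-C9 (bond order 0.80), 0.99 Å for H7-O4 (0.71), 1.65 Å for H8-C8 (0.12), 1.50 Å for O7-H7 (0.16). The path goes on beyond the point at 75% of that stretch: the energy there is still 19.2 kcal/mol above the minimum at the product end of the path. The step carries a 1.7 kcal/mol reaction energy at B3LYP-D3(BJ)/def2-SVP in the gas phase, in electronic energy, between the minima at the two ends of the path.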